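The forecaster could see the structures, the bonds that change, the level, the medium and the question. It could see no number of the calculation. I begin where it began, with the drawing: `c1ccc([C:9]#[N+:4][S-:2])cc1.C/[CH:1]=[CH:7]/CC#N>>C[C@@H:1]1[C:9](c2ccccc2)=[N:4][S:2][C@H:7]1CC#N`.

As drawn, from left to right, this step is a 1,3-dipolar cycloaddition of a nitrile sulfide to an alkene.

Partner A is `[S-:2][N+:4]#[C:9]c1ccccc1`, which bears S2, N4 and C9, and partner B is `C/[CH:1]=[CH:7]/CC#N`, which bears C1 and C7.

I read the drawing before anything else. Two bonds form, C9-C1 and S2-C7. C1-C7 drops to a single bond, and C9-N4 drops from a triple to a double bond. The product is a ring of five atoms. C9 bears the phenyl group. C1 bears a methyl group and C7 a cyanomethyl group.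

Now the forecaster's reasoning, as it stood with nothing but this in view. The forecaster reasoned that the dipole was fragile and high in energy. It concluded that the step would run strongly downhill. A transition state on the early side should result, with both new bonds still long. Carbon-carbon bonds should form at shorter distances, and the phenyl-bearing C9 should be the more reactive end of the dipole. The sulfur was expected to be large and diffuse, so S2-C7 should stay the longer contact. The forecaster judged the alkene unactivated. It expected the barrier to have two parts, the intrinsic cost of the cycloaddition and the entropy lost in bringing two molecules together.

Now the calculation, one item at a time. I go to the saddle point and check what kind of point it is. It has a single imaginary frequency of 406i cm-1. The path has a single stage. Of the stretching of the two forming bonds in the imaginary mode, C9-C1 makes up 76%.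

I commit to the geometry next, one bond and then the other. The optimised structure has a C9-C1 distance of 2.17 Å at the transition state. The forecast of 2.25 Å for C9-C1 proved 0.08 Å too long, which counts as a hit.

Now the sulfur contact. This structure has an S2-C7 distance of 2.67 Å. The forecast of 2.55 Å for S2-C7 proved 0.12 Å too short, which counts as a hit.

I want a yardstick for those distances. The closed ring supplies it, with a C9-C1 distance of 1.53 Å at the product end of the path and an S2-C7 distance of 1.86 Å.

How far have the bonds come? By bond order is meant the Wiberg bond order in the IAO basis, by charge the IAO charge, at B3LYP-D3(BJ)/def2-SVP. The bond order of C9-C1 at the transition state, 0.32, and that of S2-C7, 0.29, are about the same. Of the bonds already present in the partners, I note C9-N4 with a bond order of 2.13 at the transition state and C1-C7 with a bond order of 1.57. On average the two forming bonds stand at 32% of their change in bond order. The blind forecast that the transition state would be early holds: the transition state is early.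

Has charge moved? I follow the sulfur, and I find S2 with a charge of -0.11 e at the reactant end of the path, then S2 with a charge of 0.01 e at the transition state. Across the pair I find a net charge of 0.01 e on partner A at the transition state and a net charge of -0.01 e on partner B at the transition state.

Energies now. Unless the sentence names something else, read every energy as free energy (low modes after Grimme, 1 atm) at ωB97X-D/def2-TZVP on geometries from B3LYP-D3(BJ)/def2-SVP in the gas phase and every barrier as measured from the separated molecules.

I start with the frontier orbitals. Partner A has the HOMO of partner A at -5.7 eV at B3LYP-D3(BJ)/def2-SVP and the LUMO of partner A at -1.9 eV at B3LYP-D3(BJ)/def2-SVP. Partner B has the HOMO of partner B at -7.2 eV at B3LYP-D3(BJ)/def2-SVP and the LUMO of partner B at 0.1 eV at B3LYP-D3(BJ)/def2-SVP. The gap from the HOMO of partner B to the LUMO of partner A at B3LYP-D3(BJ)/def2-SVP, 5.3 eV, is smaller than the gap from the HOMO of partner A to the LUMO of partner B at B3LYP-D3(BJ)/def2-SVP, 5.8 eV.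

What does it cost to bring each molecule to its shape at the saddle point? The electronic distortion energy of partner A at B3LYP-D3(BJ)/def2-SVP in the gas phase, 19.4 kcal/mol, is larger than that of partner B, 8.7 kcal/mol. The 19.4 kcal/mol of electronic energy to distort partner A, the 8.7 kcal/mol of electronic energy to distort partner B and the electronic interaction energy of -24.0 kcal/mol between them add up to the barrier of 4.1 kcal/mol in electronic energy above the separated molecules at B3LYP-D3(BJ)/def2-SVP in the gas phase.

I settle the overall balance of the step before the final question. The two sides differ by a reaction energy of -30.0 kcal/mol at ωB97X-D/def2-TZVP//B3LYP-D3(BJ)/def2-SVP in the gas phase, in free energy (low modes after Grimme, 1 atm), between the separate, relaxed molecules of the two sides.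

One item remains, the climb in free energy from the separated molecules. The calculation arrives at a 25.5 kcal/mol barrier at ωB97X-D/def2-TZVP//B3LYP-D3(BJ)/def2-SVP in the gas phase, in free energy (low modes after Grimme, 1 atm), above the separated molecules. The blind forecast of 23.0 kcal/mol for the barrier in free energy (low modes after Grimme, 1 atm) above the separated molecules at ωB97X-D/def2-TZVP//B3LYP-D3(BJ)/def2-SVP in the gas phase proved 2.5 kcal/mol too low.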